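Start with the drawings. The diene is the same in every member, `F[C:1]([CH:2]=[CH2:4])=[CH2:5]`: fluorine sits on the inner carbon C1, next to the methylene end C5, and the other inner carbon, C2, carries the methylene end C4. The partner is an aldehyde, here `Fc1c(F)c(F)c(C[CH:3]=[O:8])c(F)c1F`, with C3 as the aldehyde carbon and O8 as its oxygen. C3 bears one methylene group, and that methylene carries the group that varies. In the pentafluorophenyl member it is a ring with five fluorines; the other partners are `[O:8]=[CH:3]Cc1cccnc1` for 3-pyridyl, `[O:8]=[CH:3]Cc1ccco1` for 2-furyl and `[O:8]=[CH:3]CF` for fluoro. The varied group stands one carbon away from C3, on the aldehyde side, and no atom of the diene changes from member to member.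

Written out for the pentafluorophenyl member, the whole reaction is `F[C:1]([CH:2]=[CH2:4])=[CH2:5].Fc1c(F)c(F)c(C[CH:3]=[O:8])c(F)c1F>>Fc1c(F)c(F)c(C[C@H:3]2[CH2:4][CH:2]=[C:1](F)[CH2:5][O:8]2)c(F)c1F`. Two bonds form, C4-C3 and C5-O8, and they close a ring of six atoms: C3, C4, C2, C1, C5 and O8. C3-O8 drops to a single bond, C4-C2 and C1-C5 each drop to a single bond, and C2-C1 rises to a double bond.

Three members carry a ring on the methylene, joined through a ring carbon, and the fluoro member carries a single fluorine atom. Two of the rings are six-membered, the pentafluorophenyl and the 3-pyridyl, and the 2-furyl ring is five-membered. The 3-pyridyl ring holds a nitrogen and the 2-furyl ring an oxygen.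

How high is the climb for each of them, with the group one carbon away from the reacting carbon? For the numbers, here the level is ωB97M-V/def2-TZVP//B3LYP-D3(BJ)/def2-SVP in the gas phase, energies are told in electronic energy and a barrier is measured from the separated molecules, save where something else is named. The two six-membered rings go side by side: the barrier in electronic energy above the separated molecules at ωB97M-V/def2-TZVP//B3LYP-D3(BJ)/def2-SVP in the gas phase for the pentafluorophenyl member, 27.0 kcal/mol, and that for the 3-pyridyl member, 27.7 kcal/mol, are about the same. The five-membered ring and the single fluorine make the second pair: the barrier in electronic energy above the separated molecules at ωB97M-V/def2-TZVP//B3LYP-D3(BJ)/def2-SVP in the gas phase for the 2-furyl member, 26.7 kcal/mol, and that for the fluoro member, 25.9 kcal/mol, are about the same. Over all four members the calculation finds a range of 1.8 kcal/mol between the lowest and the highest value of the barrier in electronic energy above the separated molecules at ωB97M-V/def2-TZVP//B3LYP-D3(BJ)/def2-SVP in the gas phase in the series.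

What energy separates the two sides of the reaction in each member? The step ends with a reaction energy for the pentafluorophenyl member of -27.0 kcal/mol in electronic energy between the separate, relaxed molecules of the two sides at ωB97M-V/def2-TZVP//B3LYP-D3(BJ)/def2-SVP in the gas phase. Next comes a reaction energy for the 3-pyridyl member of -27.6 kcal/mol in electronic energy between the separate, relaxed molecules of the two sides at ωB97M-V/def2-TZVP//B3LYP-D3(BJ)/def2-SVP in the gas phase. Beside these stands a reaction energy for the 2-furyl member of -28.2 kcal/mol in electronic energy between the separate, relaxed molecules of the two sides at ωB97M-V/def2-TZVP//B3LYP-D3(BJ)/def2-SVP in the gas phase. The remaining partner gives a reaction energy for the fluoro member of -28.4 kcal/mol in electronic energy between the separate, relaxed molecules of the two sides at ωB97M-V/def2-TZVP//B3LYP-D3(BJ)/def2-SVP in the gas phase.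

Now to the transition state, where the bond orders are of Wiberg's kind, in the IAO basis, at B3LYP-D3(BJ)/def2-SVP. The transition state is central in all four members. How far have the two new bonds come in the member with the five fluorines? C4-C3 has made 51% of its change in bond order at the transition state of the pentafluorophenyl member, and C5-O8 has made 36% of its change in bond order. Put as a plain comparison, at the transition state of the pentafluorophenyl member, C5-O8 is less advanced than C4-C3.

How evenly do the two forming bonds change across the series? The first pair shows a synchronicity of 0.83 at the transition state of the pentafluorophenyl member and a synchronicity of 0.86 at the transition state of the 3-pyridyl member. The second pair shows a synchronicity of 0.84 at the transition state of the 2-furyl member and a synchronicity of 0.84 at the transition state of the fluoro member.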